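In `CC[C:1]#[N+:2][N-:5]C` an ethyl group sits on C1 and a methyl group on N5; C1 is triply bonded to N2, which bears a positive formal charge, and N5 bears a negative one. The partner `C1[CH:8]=[CH:4]1` is cyclopropene, a three-membered ring in which C8 and C4, each with one hydrogen, are doubly bonded and both joined to one methylene carbon. The product is `CC[C:1]1=[N:2][N:5](C)[C@H:4]2C[C@@H:8]12`. The step drawn here, read from left to right, is a 1,3-dipolar cycloaddition of a nitrile imine to an alkene. Two bonds are new on the product side: C1-C8 and N5-C4. C8-C4 drops to a single bond. C1-N2 is drawn as a double bond in the product, where both formal charges are gone. The product holds a five-membered ring of C1, N2, N5, C4 and C8, fused to the three-membered ring along C8-C4. C4 and C8 are drawn there as stereocentres, each with one hydrogen. The geometries come from B3LYP-D3(BJ)/def2-SVP and stay the same at both levels; each reaction energy is taken between the separate, relaxed molecules of the two sides; all energies are electronic energies in the gas phase. This step's reaction energy is -92.2 kcal/mol at M06-2X/def2-TZVP and -96.6 kcal/mol at ωB97M-V/def2-TZVP: a shift of -4.4 kcal/mol. Among the 323 steps counted for this class, the shift has a median of -3.4 kcal/mol, eight of ten from -4.1 kcal/mol to -2.9 kcal/mol; this step, one of those counted, lies under that span. With a further step of this class in hand, take 3.4 kcal/mol off the value at M06-2X/def2-TZVP, and the result estimates that step's reaction energy at ωB97M-V/def2-TZVP, usually to within 0.7 kcal/mol (how far that span reaches from its median); that margin is on the change of level alone. Worked on this step, -92.2 kcal/mol less 3.4 kcal/mol makes -95.6 kcal/mol; the value computed at ωB97M-V/def2-TZVP is -96.6 kcal/mol; the two values lie 1.0 kcal/mol apart, outside the margin.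

How often such an estimate holds was counted on some computed cases of the class; for further cases it may hold less often.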